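The bonds to be made and broken can be read from `Brc1ccc([C:8]2=[CH:6][CH:4]=[CH:3][C@H:7]2[SiH3:9])cc1>>Brc1ccc([C:8]2=[CH:7][C@H:3]([SiH3:9])[CH:4]=[CH:6]2)cc1`: Si9-C3 is the new bond, and Si9-C7 breaks.

As drawn, from left to right, this step is a [1,5]-sigmatropic shift of a silyl group around a cyclopentadiene ring.

What is the starting molecule? The reactant, `[SiH3:9][C@@H:7]1[CH:3]=[CH:4][CH:6]=[C:8]1c1ccc(Br)cc1`, is a cyclopentadiene, and its five ring carbons run C8, C6, C4, C3, C7 and back to C8. The drawing gives it two ring double bonds, C6-C8 and C3-C4. C7 is the saturated ring carbon. It carries one hydrogen and the silyl group, whose silicon is Si9.

What is the product? The product, `[SiH3:9][C@@H:3]1[CH:4]=[CH:6][C:8](c2ccc(Br)cc2)=[CH:7]1`, is again a cyclopentadiene built from the same five carbons. Here the saturated ring carbon is C3, which carries one hydrogen and the silyl group. The two ring double bonds are now C7-C8 and C4-C6.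

What happens to the ring bonds? Four of them change in the same step. C7-C8 rises to a double bond, and C4-C6 rises to a double bond. C3-C4 drops to a single bond, and C6-C8 drops to a single bond. C3 and C7 are directly bonded in the reactant and in the product, and Si9 passes from one of these two carbons to the other.

What do the reacting atoms bear? Si9 carries three hydrogens on both sides of the arrow. C7 and C3 each carry one hydrogen on both sides as well, so the silyl group is the only group that changes its place on the ring.

What stands next to them? C7 has two ring neighbours. One is C3, which bears a hydrogen. The other is C8, which bears a para-bromophenyl group, and that group stays on C8 throughout the step. In the reactant, then, the carbon bearing silicon is directly bonded to the carbon bearing the bromophenyl group. In the product, C7 stands between those two substituted carbons. C4 and C6, the remaining ring carbons, each bear one hydrogen.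

Counted from the minimum at the reactant end of the path, the energies are electronic, at B3LYP-D3(BJ)/def2-SVP in the gas phase; how far a bond has come is measured by the share made of its change in Wiberg bond order from end to end of the path. This step's barrier is 14.7 kcal/mol and its reaction energy +1.7 kcal/mol. The saddle point has Si9-C3 at 2.14 Å (bond order 0.45) and Si9-C7 at 2.16 Å (bond order 0.42). 52%: so far, on the mean, the two forming and breaking bonds have come at the saddle point; over 152 steps of the class, computed alike, the median is 51%, and the middle eight tenths run from 49% to 54%: this step lies inside that span. Of these steps the half with a reaction energy of +1.4 kcal/mol or under has its saddle points at a median of 50%, the other half at 52%: in this class the bonds have come less far at the saddle points of the steps with the lower reaction energies; this step is of the half with the higher reaction energies. Three classes computed alike, in the order of their median reaction energies, each with that median and with the median of how far the bonds have come at its saddle points: 158 steps of the kind a 1,3-dipolar cycloaddition of an azimine to an alkyne: -51.5 kcal/mol, 30%; 66 steps of the kind a transfer of two hydrogens from formic acid to a carbonyl group, drawn as one step: -17.7 kcal/mol, 42%; this step's own class, 152 steps: +1.4 kcal/mol, 51%. On a next step of this step's class allow for 3 points to either side of the class's median: eight of ten or more of its steps lie within that; less far the lower that next step's reaction energy.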